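Take the ring of atoms in which the bonds change, and take it from the drawing: `C=CC[N+:1](=[CH2:8])[O-:3].C1C[CH:5]=[CH:9]O1>>C=CC[N:1]1[CH2:8][C@@H:5]2CCO[C@@H:9]2[O:3]1`. On the left, N1 carries the positive charge and O3 the negative one, and N1 is doubly bonded to C8. The partner is a ring with a double bond between C5 and C9. On the right the charges are gone, N1 keeps its allyl group, and a new ring runs through N1, C8, C5, C9 and O3. Two bonds form, C8-C5 and O3-C9, while C8-N1 and C5-C9 each drop to a single bond. The step drawn here, read from left to right, is a 1,3-dipolar cycloaddition of a nitrone to an alkene. At the saddle point the reacting atoms form a ring of five atoms. That transition state is endo: the rest of the alkene's ring, the ring that holds C5 and C9, points to the side of N1.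

The saddle point and the minima on both sides were optimised at B3LYP-D3(BJ)/def2-SVP, and every other level here is a single point on those structures. A sceptic has questions before quoting any barrier. How much does the number depend on the level? And what is the number at each one? For what comes now, unless something else is named, an energy here is an electronic energy at B3LYP-D3(BJ)/def2-SVP in the gas phase and a barrier is counted from the separated molecules.

Two of the other levels keep the geometry's functional and exchange its basis set. What does the first exchange do? With B3LYP-D3(BJ)/def2-SVP as the reference, B3LYP-D3(BJ)/6-31G(d)//B3LYP-D3(BJ)/def2-SVP moves the barrier, counted from the separated molecules, by no more than 0.3 kcal/mol, in electronic energy in the gas phase: the two values count as about the same. And the second? With B3LYP-D3(BJ)/def2-SVP as the reference, B3LYP-D3(BJ)/def2-TZVP//B3LYP-D3(BJ)/def2-SVP gives a barrier, counted from the separated molecules, that is 4.9 kcal/mol higher, in electronic energy in the gas phase. Two levels remain, each with another functional. Keeping the geometry's basis set, with B3LYP-D3(BJ)/def2-SVP as the reference, ωB97X-D/def2-SVP//B3LYP-D3(BJ)/def2-SVP gives a barrier, counted from the separated molecules, that is 2.7 kcal/mol higher, in electronic energy in the gas phase. Replacing functional and basis set alike, with B3LYP-D3(BJ)/def2-SVP as the reference, ωB97M-V/def2-TZVP//B3LYP-D3(BJ)/def2-SVP gives a barrier, counted from the separated molecules, that is 6.7 kcal/mol higher, in electronic energy in the gas phase.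

A shift still leaves open what the barriers themselves are, so each must be named in turn. The geometry's own level has a 7.4 kcal/mol barrier at B3LYP-D3(BJ)/def2-SVP in the gas phase, in electronic energy, above the separated molecules. The first exchange of basis set brings a 7.1 kcal/mol barrier at B3LYP-D3(BJ)/6-31G(d)//B3LYP-D3(BJ)/def2-SVP in the gas phase, in electronic energy, above the separated molecules. The second brings a 12.3 kcal/mol barrier at B3LYP-D3(BJ)/def2-TZVP//B3LYP-D3(BJ)/def2-SVP in the gas phase, in electronic energy, above the separated molecules. With the geometry's basis set and another functional, the calculation has a 10.1 kcal/mol barrier at ωB97X-D/def2-SVP//B3LYP-D3(BJ)/def2-SVP in the gas phase, in electronic energy, above the separated molecules. The remaining level has a 14.1 kcal/mol barrier at ωB97M-V/def2-TZVP//B3LYP-D3(BJ)/def2-SVP in the gas phase, in electronic energy, above the separated molecules.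

A barrier leaves open where the path ends. What separates the two sides of the reaction at each level? The geometry's own level has a reaction energy of -37.5 kcal/mol at B3LYP-D3(BJ)/def2-SVP in the gas phase, in electronic energy, between the separate, relaxed molecules of the two sides. The first exchange of basis set brings a reaction energy of -39.6 kcal/mol at B3LYP-D3(BJ)/6-31G(d)//B3LYP-D3(BJ)/def2-SVP in the gas phase, in electronic energy, between the separate, relaxed molecules of the two sides. The second brings a reaction energy of -30.4 kcal/mol at B3LYP-D3(BJ)/def2-TZVP//B3LYP-D3(BJ)/def2-SVP in the gas phase, in electronic energy, between the separate, relaxed molecules of the two sides. The geometry's basis set with another functional yields a reaction energy of -44.5 kcal/mol at ωB97X-D/def2-SVP//B3LYP-D3(BJ)/def2-SVP in the gas phase, in electronic energy, between the separate, relaxed molecules of the two sides. The remaining level yields a reaction energy of -41.4 kcal/mol at ωB97M-V/def2-TZVP//B3LYP-D3(BJ)/def2-SVP in the gas phase, in electronic energy, between the separate, relaxed molecules of the two sides.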